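`O=[C:7]([N:8]=[N+:6]=[N-:2])[c:1]1ccoc1>>[N:2]#[N:6].O=[C:7]=[N:8][c:1]1ccoc1`

`N#Cc1cc[c:1]([C:7](=O)[N:8]=[N+:6]=[N-:2])cc1>>N#Cc1cc[c:1]([N:8]=[C:7]=O)cc1.[N:6]#[N:2]`

One class holds both reactions shown: taken from left to right as drawn, either one is a Curtius rearrangement.

One thing separates the two starting azides: the group on C7, a 3-furyl ring in the 3-furyl member and a 4-cyanophenyl ring in the 4-cyanophenyl member. Each left-hand side is a single molecule, a carbonyl azide: C7 carries the carbonyl oxygen, the ring atom C1 and the azide chain N8, N6, N2. Each right-hand side is two molecules, the ring isocyanate and dinitrogen. The bonds that change are the same in both members. C1-N8 is the new bond. C1-C7 and N8-N6 are gone. C7-N8 rises to a double bond, and N6-N2 rises to a triple bond. The changed group holds one of the atoms whose bonds change, C1: on the left-hand side the ring is bonded through C1 to C7, on the right-hand side through C1 to N8. The furan ring has five atoms, one of them oxygen. The benzene ring has six carbons. In the 3-furyl member one ring carbon stands between C1 and the ring oxygen. In the 4-cyanophenyl member the cyano group sits further off, on the ring carbon opposite C1.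

Reactants and products keep the structures optimised at B3LYP-D3(BJ)/def2-SVP, where their harmonic frequencies are computed as well; lower means more negative or less positive, and a lower member is named only where the two differ by more than 1.0 kcal/mol; for both members the reaction energy is taken between the separate, relaxed molecules of the two sides, right-hand side less left-hand side; the four reaction energies are computed at B3LYP-D3(BJ)/def2-SVP for the gas phase; zero-point correction means adding, for each molecule, the energy that its harmonic vibrations keep at absolute zero.

In electronic energy the 3-furyl member shows a reaction energy of -41.3 kcal/mol, the 4-cyanophenyl member one of -45.1 kcal/mol: the 4-cyanophenyl member is lower in reaction energy by 3.8 kcal/mol.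

Taken in the zero-point-corrected energy, the reaction energy is -44.1 kcal/mol in the 3-furyl member's case and -47.9 kcal/mol in the 4-cyanophenyl member's; the two differ by 3.8 kcal/mol, with the 4-cyanophenyl member the lower.

On paper, the 4-cyanophenyl member's reaction forwards and the 3-furyl member's backwards add up to an exchange, whose energy is the 4-cyanophenyl member's reaction energy less the 3-furyl member's.

From electronic energy to the zero-point-corrected energy, -2.8 kcal/mol is the shift of the 3-furyl member's reaction energy and -2.8 kcal/mol that of the 4-cyanophenyl member's; the difference is -3.8 kcal/mol both times: unchanged to the tenth.

For this class the count runs over 297 pairs, which draw on 203 reactions: a reaction energy shifts by 2.6 kcal/mol in the median, a difference by 0.1 kcal/mol (sizes only); eight in ten differences change by 0.2 kcal/mol at most; ranking is possible in electronic energy for 148 pairs: in the zero-point-corrected energy the ranking comes out the same in 138, opposite in none, too close to call in 10; this pair is part of that count.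

For one more pair from the class, no correction is applied: the difference in electronic energy is taken over in the zero-point-corrected energy, and eight times out of ten that misses by 0.2 kcal/mol or less; the ranking is kept in 138 of 148 ranked pairs; single reaction energies are shifted at least twice as much, 2.6 kcal/mol against 0.1 kcal/mol in the median; whether the harmonic treatment is right in itself, these counts do not say.

The rule holds exactly here: the difference is the same to the tenth at both settings; the 4-cyanophenyl member stays the lower member, in electronic energy and in the zero-point-corrected energy.

How often such an estimate holds was counted on some computed cases of the class; for further cases it may hold less often.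

B3LYP-D3(BJ)/def2-SVP puts the electronic reaction energies too high: on the same geometries ωB97M-V/def2-TZVP gives -49.6 kcal/mol for the 3-furyl member and -54.0 kcal/mol for the 4-cyanophenyl member.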